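`FC(F)(F)[C:1]#[N+:4][O-:6].C/[CH:8]=[N:7]/C`

Which atoms of this nitrile oxide and this imine end up joined, and what does the calculation say about the step?

Look at the reacting atoms as drawn: a trifluoromethyl group sits on C1, a methyl group and a hydrogen sit on C8, and a methyl group sits on N7, in the step `FC(F)(F)[C:1]#[N+:4][O-:6].C/[CH:8]=[N:7]/C>>C[C@@H:8]1[O:6][N:4]=[C:1](C(F)(F)F)[N:7]1C`.

The step drawn here, read from left to right, is a 1,3-dipolar cycloaddition of a nitrile oxide to an imine.

The nitrile oxide on the left is an unbranched chain of three reacting atoms: C1 is joined by a triple bond to N4, which carries a formal positive charge, and N4 is joined by a single bond to O6, which carries a formal negative charge. The imine beside it is a neutral molecule with a double bond between C8 and N7. On the right stands one neutral molecule with a ring of five atoms, running C1, N4, O6, C8, N7 and back to C1. C1-N7 and O6-C8 are the two new bonds. No pair of atoms bonded on the left is parted on the right. C1-N4, triple on the left, is double on the right, and N7-C8 drops to a single bond. N4 and O6 carry no formal charge in the ring. C8 is a stereocentre on the right, drawn with one configuration.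

Electronic energies in the gas phase are used throughout; the two levels differ in how the energy is computed, not in the structures: the geometries are those of B3LYP-D3(BJ)/def2-SVP; a reaction energy is the difference between the separate, relaxed molecules of the two sides.

From B3LYP/def2-SVP to B3LYP-D3(BJ)/def2-SVP this step's reaction energy goes from -39.3 kcal/mol to -45.6 kcal/mol: the reaction energy shifts by -6.3 kcal/mol.

In this class, with 74 steps counted, shifts run from -8.3 kcal/mol to -5.7 kcal/mol in eight cases of ten, with a median of -7.3 kcal/mol; this step is among those counted and lies inside that span.

As to a further step of the class, the reaction energy at B3LYP-D3(BJ)/def2-SVP is estimated as the one at B3LYP/def2-SVP less 7.3 kcal/mol, with a margin of 1.6 kcal/mol, that span's farthest reach from its median; the margin tells how well the one level can stand in for the other in this class, not how accurate either is.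

On this step: -39.3 kcal/mol less 7.3 kcal/mol gives -46.6 kcal/mol; at B3LYP-D3(BJ)/def2-SVP the calculation gives -45.6 kcal/mol, a gap of 1.0 kcal/mol, inside the margin.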